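Your question: which bonds change in each of the two computed steps that begin at this methyl imidate, what do the saddle points look like, and how high do they stand?

Let us begin with the drawing of the starting molecule, `[H]/N=C(\CCN)OC`, and put labels on the atoms that take part: `[H]/[N:5]=[C:3](\CCN)[O:2][CH3:4]`. The centre is the carbon C3. It holds a double bond to the nitrogen N5, which bears one hydrogen. It also holds a single bond to the oxygen O2 and a two-carbon chain that carries an amino group. O2 in turn holds a methyl group, whose carbon is C4. The amino chain has no labelled atom, and you may leave it aside.

What does the opening step change? In step 1 C4-N5 forms and C4-O2 breaks. Read that off the drawing: the methyl group sits on O2 in the reactant and on N5 in the product, while both O2 and N5 stay bonded to C3. The reacting atoms are C4, O2, C3 and N5, and at the saddle point they form a ring of four atoms.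

How does that ring look? The optimised structure has 2.17 Å for C4-N5 and 2.08 Å for C4-O2 at the saddle point of step 1. Lengths are one measure. Bond orders are a second one, and they need a word of introduction: the bond orders are of Wiberg's kind, in the IAO basis and the charges are IAO charges, at B3LYP-D3(BJ)/def2-SVP on the data set's geometries. For the two contacts of the methyl carbon the calculation finds C4-N5 with a bond order of 0.43 at the saddle point of step 1 and C4-O2 with a bond order of 0.42. The two bonds that hold C3 in the ring come out as C3-O2 with a bond order of 1.36 and N5-C3 with a bond order of 1.59.

Now the product, `CNC(=O)CCN`, with labels `NCC[C:3]([NH:5][CH3:4])=[O:2]`. It is one molecule. N5 bears the methyl carbon C4 and a hydrogen, and O2 has C3 as its only neighbour. Between the reactant and the product of this step C3-O2 rises to a double bond and N5-C3 drops to a single bond. You will know this group of atoms as an amide: a carbonyl carbon with a nitrogen beside it.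

We are about to carry labels over the joint between two steps, and that calls for a remark on what a label is worth. An atom keeps its label through the whole chain. Among like atoms of a molecule, which one carries a label on is our convention, no finding.

With that said, look at the methyl group on N5. C4 bears three hydrogens, and we call one of them H4. In step 2 C3-H4 forms and C4-H4 and N5-C3 break. Read it off the structures. In the reactant of this step H4 sits on C4, and C3 sits on N5. In the products the former H4 sits on C3, and C3 and N5 belong to different molecules. The reacting atoms are C3, N5, C4 and H4, and at the saddle point they form a ring of four atoms.

Where does H4 stand between its two carbons there, and what is left of the bond from C3 to N5? The saddle point shows 1.32 Å for C3-H4 and 1.48 Å for C4-H4 and 1.86 Å for N5-C3 at the saddle point of step 2. In bond orders the three come out as C3-H4 with a bond order of 0.49, C4-H4 with a bond order of 0.34 and N5-C3 with a bond order of 0.49. The fourth side of the ring, the one that is kept, has C4-N5 with a bond order of 1.27.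

The products are two molecules, `NCCC=O` and `C=N`, with labels `NCC[CH:3]=[O:2]` and `[NH:5]=[CH2:4]`. In the former C3 holds the former H4, the double bond to O2 and the amino chain: an aldehyde. In the latter C4 keeps two hydrogens and N5 keeps one, and in this step C4-N5 rises to a double bond.

For the whole chain there is one sentence to write down. From the first structure to the last, by the labels: C4-N5 and C3-H4 are there at the end and were not at the start; C4-O2, C4-H4 and N5-C3 were there at the start and are not at the end.

What lies between the three pictures of each step, and is there any other saddle point between these sides? Those questions stay unanswered here.

Now to the heights. A barrier counts from the side before its step, each molecule optimised on its own, and stands, like every energy here, at B3LYP-D3/TZVP in the gas phase; all are electronic energies, without zero-point or thermal corrections. Energies: the RGD1 data set's own, at B3LYP-D3/TZVP; bond orders and charges: ours, at B3LYP-D3(BJ)/def2-SVP on its geometries; the set tied each saddle point to its reaction by a trained classifier and reports no path followed from any of them at a DFT level. Each step is an entry of its own in the data set; we have joined them: one entry's product is the next entry's reactant, and its energies in the two entries agree within 0.05 kcal/mol. Whether a molecule would take this road, the numbers do not say. The profile in kcal/mol, heights counted from the starting molecule: step 1, a barrier of 50.8 to a saddle point at 50.8, product at -22.3; step 2, a barrier of 92.8 to a saddle point at 70.5, products at 20.8.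

On the two directions from the middle of the chain: from the product of step 1 it is 73.1 kcal/mol back over step 1's saddle point and 92.8 kcal/mol on over step 2's: the way back is the lower one. On the two steps set side by side: step 2 has the largest barrier, 92.8 kcal/mol, which is also the largest rise to any later saddle point: judged by electronic energy, it is the slowest step of this chain. On the last side: the end of this chain lies 20.8 kcal/mol above the starting molecule. On the top of the profile: the highest point of this chain is the saddle point of step 2, 70.5 kcal/mol above the starting molecule. And the arithmetic for that point: the saddle point of step 2 lies 70.5 kcal/mol above the starting molecule: the product of step 1 lies 22.3 kcal/mol below the starting molecule, and step 2's barrier of 92.8 kcal/mol comes on top of that.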